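`N#CC[C:8]#[N+:3][S-:5].C[C:1](c1cccnc1)=[CH2:2]>>C[C@:1]1(c2cccnc2)[C:8](CC#N)=[N:3][S:5][CH2:2]1`

`[CH:8]#[N+:3][S-:5].C[C:1](c1cccnc1)=[CH2:2]>>C[C@:1]1(c2cccnc2)[CH:8]=[N:3][S:5][CH2:2]1`

One class holds both reactions shown: taken from left to right as drawn, either one is a 1,3-dipolar cycloaddition of a nitrile sulfide to an alkene.

Single change between the two: the group on C8, which is cyanomethyl in the cyanomethyl member and hydrogen in the hydrogen member. Left-hand side of each reaction: two separate molecules. One is the nitrile sulfide, an open chain with C8 triple-bonded to N3 and N3 singly bonded to S5, carrying a formal plus on N3 and a formal minus on S5. The other is the same alkene in both members: C1 bears a methyl group and a pyridine ring and is double-bonded to the methylene end C2. Right-hand side: one neutral molecule, built on a five-membered ring that runs C1, C8, N3, S5, C2.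

For both members, the right-hand side has two bonds that the left-hand side lacks: C8-C1 and S5-C2. No atom pair loses its bond outright. C1-C2 drops to a single bond, and C8-N3 is drawn triple on the left and double on the right. The formal charges on N3 and S5 are gone.

The changed group sits directly on C8 on both sides, on an atom whose bonds change: on the left at the carbon end of the nitrile sulfide, on the right at the ring carbon between C1 and N3. In the cyanomethyl member it is attached through its methylene carbon, with its cyano group further off.

Which member has the lower, that is the more negative, reaction energy is said only for differences above 1.0 kcal/mol; right-hand side less left-hand side, taken between the separate, relaxed molecules of the two sides: that is either member's reaction energy; in the solvent model no structure is relaxed again: reactants and products stand as optimised in the gas phase; neither the kind of energy nor the level changes: each number is an electronic reaction energy at B3LYP-D3(BJ)/def2-SVP.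

The reaction energies in the gas phase are -46.9 kcal/mol (the cyanomethyl member) and -42.2 kcal/mol (the hydrogen member); the difference comes to 4.7 kcal/mol, and the lower value belongs to the cyanomethyl member.

In a conductor-like polarizable continuum model of toluene the cyanomethyl member shows a reaction energy of -45.2 kcal/mol, the hydrogen member one of -41.1 kcal/mol; the cyanomethyl member's reaction energy is the lower of the two, by 4.1 kcal/mol.

On paper, the hydrogen member's reaction forwards and the cyanomethyl member's backwards add up to an exchange, whose energy is the hydrogen member's reaction energy less the cyanomethyl member's.

The step from the gas phase to the conductor-like model of toluene changes the reaction energy of the cyanomethyl member by +1.7 kcal/mol and that of the hydrogen member by +1.1 kcal/mol; the difference was +4.7 kcal/mol and becomes +4.1 kcal/mol: a change of 0.6 kcal/mol.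

For 1,131 pairs from 621 reactions of the class, the median shift of a reaction energy is 1.4 kcal/mol in size, the median change of a difference 0.4 kcal/mol; eight in ten differences change by 0.8 kcal/mol or less; a lower member is named in the gas phase in 879 pairs; in the conductor-like model of toluene that member stays lower in 854, gives way in 1, and the call is too close in 24; that count includes this pair.

For a pair of the class that was not counted, the difference in the gas phase serves as the estimate in the conductor-like model of toluene, to within 0.8 kcal/mol eight times out of ten; of the 879 ranked pairs the ranking survives in 854; one reaction energy alone shifts by 1.4 kcal/mol in the median, at least double the 0.4 kcal/mol of a difference; whether the continuum model is right in itself, these counts do not say.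

Held against that rule, this pair's difference changes by 0.6 kcal/mol, within the rule's 0.8 kcal/mol; the ranking is the same both times: the cyanomethyl member lies lower in the gas phase and in the conductor-like model of toluene.

How often such an estimate holds was counted on some computed cases of the class; for further cases it may hold less often.

On the same geometries the more reliable ωB97M-V/def2-TZVP gives gas-phase reaction energies of -55.6 kcal/mol for the cyanomethyl member and -50.2 kcal/mol for the hydrogen member.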